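In `Cc1c(O)[o+][c-:8][n:4]1[CH:5]=O>>Cc1c(O)o[c:8]([CH:5]=O)[n:4]1`, C8-C5 has to be made and C5-N4 has to be broken. A carbon-carbon bond forms and a carbon-nitrogen bond breaks: this step and the other members of its class, steps that start from one molecule, taken from a public data set and computed anew, share this pattern of bonds. The class takes in which changing bonds share an atom and leaves out all else in a structure; in size the members go up to 10 non-hydrogen atoms. The reactant is a five-membered ring of one oxygen, one nitrogen and three carbons, drawn with two formal charges: plus on the ring oxygen and minus on C8. These two charges cancel, so the molecule as a whole is neutral. C8 lies between the ring oxygen and N4, and it carries neither a hydrogen nor a substituent. N4 has three bonds to carbon: one to C8, one to the ring carbon that bears the methyl group, and one to C5, the carbon of a formyl group. The ring carbon with the hydroxyl group stands between the methyl-bearing carbon and the ring oxygen. C5 carries one hydrogen and a doubly bonded oxygen, and it is the atom common to both changing bonds. N4 and C8 are neighbours in the ring, so the formyl group passes between two adjacent ring atoms. The product is an oxazole without formal charges: C8 now bears the formyl group through the new bond, and N4 has its two ring bonds and no substituent. Both barriers are electronic energies in the gas phase, counted from the minimum at the reactant end of the path, on geometries from B3LYP-D3(BJ)/def2-SVP. From B3LYP/def2-SVP to B3LYP-D3(BJ)/def2-SVP this step's barrier goes from 32.1 kcal/mol to 32.7 kcal/mol: by +0.6 kcal/mol. Of its class 155 steps are computed alike: for them that move has a median of +0.3 kcal/mol, and eight of ten lie between -0.3 kcal/mol and +0.8 kcal/mol: this step lies inside that span. In the median the class hardly moves, by +0.3 kcal/mol: what matters is the allowance; for a next step of this class computed alike, add the class's median to its barrier at B3LYP/def2-SVP and allow 0.6 kcal/mol either way for the barrier at B3LYP-D3(BJ)/def2-SVP: it held in eight of ten or more of these steps. This step itself: 32.1 kcal/mol at B3LYP/def2-SVP against 32.7 kcal/mol at B3LYP-D3(BJ)/def2-SVP, 0.6 kcal/mol apart; with the median added 32.4 kcal/mol, 0.3 kcal/mol apart: within the allowance. This step is one of the 155 steps counted.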